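`Cl[C:4]([CH:1]=[CH2:8])=[CH2:9].C[C:7]([N+](=O)[O-])=[CH2:3]`

Chlorine sits on C4 of the diene `Cl[C:4]([CH:1]=[CH2:8])=[CH2:9]`, an inner carbon joined by a double bond to the methylene end C9 and by a single bond to C1. C1, the other inner carbon, bears one hydrogen and a double bond to the second methylene end, C8. The two ends of the diene carry hydrogens alone; chlorine stands on the neighbour of C9, and C8 has the hydrogen-bearing C1 as its neighbour. The partner is the alkene `C[C:7]([N+](=O)[O-])=[CH2:3]`: C7 carries a methyl group and a nitro group, and its double bond runs to the methylene carbon C3, which bears hydrogens alone. Two bonds form, C8-C7 and C9-C3, each joining an end of the diene to a carbon of the alkene. C8-C1, C4-C9 and C7-C3 each drop to a single bond, and C1-C4 rises to a double bond. The path in question is the endo one, with the nitro group as reference. In the product `C[C@@:7]1([N+](=O)[O-])[CH2:8][CH:1]=[C:4](Cl)[CH2:9][CH2:3]1`, a new ring of six atoms holds C7 and C4 opposite each other: C7 now bears the methyl and nitro groups beside its two ring bonds, and chlorine stands on the new double bond at C4.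

For this reaction's class there is a card (a summary in numbers, counted over reactions of one class), made from 42 reactions that we computed ourselves; as drawn, each is a Diels-Alder reaction; they all pair a 2-substituted open-chain diene with a 1,1-disubstituted alkene; where a reaction has more than one path, the card counts the one that puts the dienophile's carbonyl, cyano or nitro group endo (under the diene, towards its two inner carbons) and places the carbon that bears it 1,4 to the diene's substituted carbon on the new ring. The setting: electronic energy, ωB97M-V/def2-TZVP//B3LYP-D3(BJ)/def2-SVP, the gas phase; a barrier is measured from the separated molecules. 16.1 kcal/mol is the card's median barrier, and 12.9 kcal/mol to 18.7 kcal/mol holds eight of ten of its barriers. The card's test on itself: each member is left out in turn and given the median of the others; the mean absolute error is 1.8 kcal/mol, and 60% of the estimates lie within two kcal/mol. This reaction's own estimate, made without it, is 16.1 kcal/mol. The calculation on this reaction itself puts the barrier at 17.5 kcal/mol. Held against the range that eight in ten of the card's barriers fill, this barrier lies inside it. 1.4 kcal/mol too low: so the estimate came out, a miss smaller than the card's mean error of 1.8 kcal/mol. At the saddle point, the card has C8-C7 between 2.52 Å and 2.87 Å in eight of ten reactions and estimates 2.70 Å; calculated: 2.53 Å; the card has C9-C3 between 1.97 Å and 2.08 Å in eight of ten reactions and estimates 2.02 Å; calculated: 2.08 Å. Of the two forming bonds, estimate and calculation have the same one as the longer: C8-C7.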